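Groups on the reacting atoms, straight from the drawing of `C=C/[CH:2]=[N+:6](\C)[CH2-:9].C[C:4]#[C:1]Br>>C=C[C@H:2]1[N:6](C)[CH2:9][C:1](Br)=[C:4]1C`. As drawn, from left to right, this step is a 1,3-dipolar cycloaddition of an azomethine ylide to an alkyne. The ylide `C=C/[CH:2]=[N+:6](/[CH2-:9])C` is a three-atom chain: C2, N6, C9. C2 carries one hydrogen and a vinyl group, and a double bond joins it to N6. N6 carries a methyl group and the formal plus charge. C9 is a methylene end with two hydrogens and the formal minus charge, joined to N6 by a single bond as drawn. The vinyl group stands right next to the reacting carbon C2, and its own double bond is drawn unchanged on both sides of the arrow. The alkyne `C[C:4]#[C:1]Br` has two reacting carbons, C4 and C1, joined by the triple bond. C4 carries a methyl group and C1 carries the bromine. Two bonds form: C2-C4 and C9-C1. The methyl-bearing alkyne carbon thus joins the vinyl-bearing end of the ylide, and the bromine-bearing carbon joins the methylene end. C2-N6 drops to a single bond, and N6 ends up neutral with three single bonds. C4-C1 drops to a double bond. What is new in `C=C[C@@H:2]1[C:4](C)=[C:1](Br)[CH2:9][N:6]1C` is a five-membered ring closed through N6, with a ring double bond that has bromine on C1 and methyl on C4. C2 now bears the vinyl group as a stereocentre, and C9 is a ring methylene. Gas phase, electronic energies, barriers from the complex of the two partners; the geometries come from B3LYP-D3(BJ)/def2-SVP. From the separated molecules this step's barrier at M06-2X/def2-TZVP reads 0.8 kcal/mol; they first bind to a complex 5.7 kcal/mol below them, and from that complex the barriers here are counted. This step's barrier reads 6.5 kcal/mol at M06-2X/def2-TZVP and 5.8 kcal/mol at ωB97M-V/def2-TZVP, a move by -0.7 kcal/mol. The class's own record, 137 steps computed alike: a median move of -0.5 kcal/mol, eight of ten from -0.9 kcal/mol to -0.2 kcal/mol: this step lies inside that span. The barrier at M06-2X/def2-TZVP with the class's median added came within 0.4 kcal/mol of the barrier at ωB97M-V/def2-TZVP in eight of ten or more of these steps: allow for as much on a next step of the class. On this step itself 6.5 kcal/mol with the median added gives 6.0 kcal/mol, 0.2 kcal/mol from the 5.8 kcal/mol at ωB97M-V/def2-TZVP: within that allowance; taken as it is, the barrier at M06-2X/def2-TZVP misses that at ωB97M-V/def2-TZVP by 0.7 kcal/mol; this step is itself among the 137 steps counted.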